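Which groups sit on or next to the reacting atoms in `C[C:7]1=[CH:8][C@H:9]2[CH2:2][CH2:6][C@@H:1]1[C:4](C(F)(F)F)=[C:11]2[N+](=O)[O-]>>C[c:7]1[cH:1][c:4](C(F)(F)F)[c:11]([N+](=O)[O-])[cH:9][cH:8]1.[CH2:6]=[CH2:2]`? The bonds that break are C9-C2 and C1-C6, and they tie the two-carbon bridge C2-C6 to the ring atoms C9 and C1. C1 also touches C7, which bears the methyl group, and C4, which bears the trifluoromethyl group. C9 also touches C8, which carries a hydrogen, and C11, which bears the nitro group. The trifluoromethyl and nitro groups therefore stand on the two ends of one double bond.

What does the step do to these atoms? As drawn, from left to right, this step is a retro-Diels-Alder loss of an alkene from a bicyclooctadiene to an arene. C6-C2 rises to a double bond and leaves as ethylene. The six-membered ring of C1, C4, C11, C9, C8 and C7 becomes the arene.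

What should that cost, and what should it pay? From the structures one would expect the new arene ring to drive the step. The forecaster reasoned that the two new pi bonds would largely repay the two lost sigma bonds. The forecaster concluded that the reaction should be modestly downhill. The forecaster argued that stabilisation from the forming ring would keep the barrier below the cost of a single bond homolysis.

How high is the climb? Unless something else is named, barriers are counted from the minimum at the reactant end of the path and given in electronic energy, in the gas phase, at ωB97M-V/def2-TZVP//B3LYP-D3(BJ)/def2-SVP. The calculation finds a barrier of 35.5 kcal/mol above the minimum at the reactant end of the path, in electronic energy at ωB97M-V/def2-TZVP//B3LYP-D3(BJ)/def2-SVP in the gas phase. The blind forecast of 36.0 kcal/mol for the barrier in electronic energy above the minimum at the reactant end of the path at ωB97M-V/def2-TZVP//B3LYP-D3(BJ)/def2-SVP in the gas phase was 0.5 kcal/mol too high, which counts as a hit.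

What becomes of that figure when the bare electronic energy gives way to other kinds of energy? Next along the ladder stands a barrier of 32.6 kcal/mol above the minimum at the reactant end of the path, in electronic energy with zero-point energy at ωB97M-V/def2-TZVP//B3LYP-D3(BJ)/def2-SVP in the gas phase. Then comes a barrier of 32.9 kcal/mol above the minimum at the reactant end of the path, in enthalpy at ωB97M-V/def2-TZVP//B3LYP-D3(BJ)/def2-SVP in the gas phase. The next rung is the quantity that sets the rate of a step at a given temperature. For this step it appears as a barrier of 33.0 kcal/mol above the minimum at the reactant end of the path, in free energy (harmonic, 1 atm) at ωB97M-V/def2-TZVP//B3LYP-D3(BJ)/def2-SVP in the gas phase. The other standard state gives a barrier of 33.0 kcal/mol above the minimum at the reactant end of the path, in free energy (harmonic, 1 M) at ωB97M-V/def2-TZVP//B3LYP-D3(BJ)/def2-SVP in the gas phase. A changed treatment of the low modes brings a barrier of 32.5 kcal/mol above the minimum at the reactant end of the path, in free energy (low modes after Grimme, 1 atm) at ωB97M-V/def2-TZVP//B3LYP-D3(BJ)/def2-SVP in the gas phase. Its partner at the other standard state is a barrier of 32.5 kcal/mol above the minimum at the reactant end of the path, in free energy (low modes after Grimme, 1 M) at ωB97M-V/def2-TZVP//B3LYP-D3(BJ)/def2-SVP in the gas phase. The same ladder can also be climbed with the method that made the geometries. There, going from electronic energy to electronic energy with zero-point energy at B3LYP-D3(BJ)/def2-SVP in the gas phase lowers the barrier, counted from the minimum at the reactant end of the path, by 2.9 kcal/mol. On the last rung of that ladder, going from electronic energy to free energy (low modes after Grimme, 1 M) at B3LYP-D3(BJ)/def2-SVP in the gas phase lowers the barrier, counted from the minimum at the reactant end of the path, by 3.0 kcal/mol.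

Does the figure depend on the level of theory? One set of structures, the saddle point and the minima on both sides as optimised at B3LYP-D3(BJ)/def2-SVP, gives a barrier in electronic energy above the minimum at the reactant end of the path in the gas phase of 29.0 kcal/mol at B3LYP-D3(BJ)/def2-SVP, 32.0 kcal/mol at M06-2X/def2-TZVP, 35.2 kcal/mol at PBE0-D3(BJ)/def2-SVP, 36.5 kcal/mol at ωB97X-D/6-311+G(d,p) and 35.5 kcal/mol at ωB97M-V/def2-TZVP. Each of three levels can then be set against the method of the geometries. With B3LYP-D3(BJ)/def2-SVP as the reference, M06-2X/def2-TZVP//B3LYP-D3(BJ)/def2-SVP gives a barrier, counted from the minimum at the reactant end of the path, that is 3.0 kcal/mol higher, in electronic energy in the gas phase. With B3LYP-D3(BJ)/def2-SVP as the reference, PBE0-D3(BJ)/def2-SVP//B3LYP-D3(BJ)/def2-SVP gives a barrier, counted from the minimum at the reactant end of the path, that is 6.2 kcal/mol higher, in electronic energy in the gas phase. With B3LYP-D3(BJ)/def2-SVP as the reference, ωB97X-D/6-311+G(d,p)//B3LYP-D3(BJ)/def2-SVP gives a barrier, counted from the minimum at the reactant end of the path, that is 7.5 kcal/mol higher, in electronic energy in the gas phase.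

Where does the step lead? The path ends with a reaction energy of -2.8 kcal/mol between the minima at the two ends of the path, in electronic energy at B3LYP-D3(BJ)/def2-SVP in the gas phase. It also ends with a reaction energy of 2.2 kcal/mol between the minima at the two ends of the path, in electronic energy at ωB97M-V/def2-TZVP//B3LYP-D3(BJ)/def2-SVP in the gas phase. The blind forecast of -12.0 kcal/mol for the reaction energy in electronic energy between the minima at the two ends of the path at ωB97M-V/def2-TZVP//B3LYP-D3(BJ)/def2-SVP in the gas phase was 14.2 kcal/mol too low.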